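`C[Si:6](C)(C)[C:5](C1CCCC1)=[O:3]`

Three methyl groups sit on the silicon atom Si6 and a cyclopentyl group sits on the carbon atom C5 in the step as drawn, `C[Si:6](C)(C)[C:5](C1CCCC1)=[O:3]>>C[Si:6](C)(C)[O:3][C:5]C1CCCC1`. As drawn, from left to right, this step is a 1,2-shift of silicon from carbon to oxygen in an acylsilane. The left side is one neutral molecule, the acylsilane itself. There C5 is a carbonyl carbon: a double bond joins it to O3, a single bond joins it to Si6, and O3 is a terminal oxygen with no other partner. The right side is again one neutral molecule, a siloxycarbene, and in it O3 stands between Si6 and C5. C5 is drawn on that side with two bonds, one to O3 and one to a carbon of the ring, with no hydrogen on it and no formal charge. That two-bonded carbon is the carbene centre of the product. Si6-O3 forms, and it is the new bond on the product side. Si6-C5 breaks, and it is gone from the product side. C5-O3 drops to a single bond. Silicon has four bonds on each side, and the one that does not lead to a methyl group ends on C5 at the left and on O3 at the right. The atoms on the two sides are the same atoms, with none gained or lost, and no hydrogen takes part in the bond changes. Throughout this class one molecule becomes another; energies, geometries and harmonic frequencies alike come from B3LYP-D3(BJ)/def2-SVP, gas phase; a reaction energy here is the product side's energy less the reactant side's, taken between the reactant and the product, each at its lowest located minimum; each species counts as an ideal gas at 1 atm, 298.15 K. For this step the calculation gives a reaction energy of 30.6 kcal/mol in electronic energy and of 29.3 kcal/mol in free energy: its correction is -1.3 kcal/mol. -0.4 kcal/mol is the entropy term by itself: with the count of molecules unchanged, translation carries over and rotation nearly so; the remaining -0.9 kcal/mol of the correction comes from zero-point energy and thermal enthalpy. Over 14,077 computed steps of every class in which one molecule becomes another (up to 26 non-hydrogen atoms), the median correction is 0.0 kcal/mol, four in five from -1.7 kcal/mol to +2.8 kcal/mol; without a class to go by, the estimate is the electronic reaction energy itself, give or take 2.8 kcal/mol. The 105 steps counted for this class have their median correction at -0.8 kcal/mol, and four in five of the corrections lie between -1.5 kcal/mol and -0.1 kcal/mol; this step lies inside that range. The class's rule gives a further step's reaction energy in free energy as its electronic reaction energy less 0.8 kcal/mol, give or take 0.7 kcal/mol, that range's farthest reach from its median; neither margin says how accurate a reaction energy is at this level: each measures the spread of the correction. This step by the coarser rule: 30.6 kcal/mol unchanged, against 29.3 kcal/mol from the calculation, a gap of 1.3 kcal/mol, inside that rule's margin of 2.8 kcal/mol. The class's rule on this step: 30.6 kcal/mol less 0.8 kcal/mol gives 29.8 kcal/mol, 0.5 kcal/mol from the computed 29.3 kcal/mol, inside the class's margin of 0.7 kcal/mol; of the two the class's rule lands nearer.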